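Start with what the drawing shows. The alkyne `[CH:5]#[C:3]B(OC)OC` has boron, with its two methoxy groups, on C3, and C5 at the far end of the triple bond carries a hydrogen. Its partner is the nitrone `[CH2:2]=[N+:6]([O-:9])CC(=O)OC`: C2 is a bare methylene end, doubly bonded to N6, and O9 sits on N6 with a negative formal charge. N6 also carries the (methoxycarbonyl)methyl group, which holds an ester one carbon away from the nitrogen. In the other member the alkyne is the same and the nitrone is `[CH2:2]=[N+:6]([O-:9])c1ccccc1`, with a phenyl ring bonded straight to N6. The reaction as drawn is `COC(=O)C[N+:6](=[CH2:2])[O-:9].COB(OC)[C:3]#[CH:5]>>COB(OC)[C:3]1=[CH:5][O:9][N:6](CC(=O)OC)[CH2:2]1`. C2-C3 forms and O9-C5 forms. The product is a five-membered ring with boron on C3. The group that changes sits on N6, next to both C2 and O9, the two nitrone atoms that gain a bond. Anyone planning to make these rings would want to know what that swap does to the barrier.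

The forecaster reasoned that the ester would have a weak effect on the nitrone because it stands one carbon away from N6 and is out of conjugation with it. It reasoned that the phenyl ring would conjugate with the nitrone and stabilize the starting material. The forecaster thought, mistakenly, that this would also lower the filled orbital that must interact with the boron alkyne; such conjugation tends, if anything, to raise that orbital. The forecaster argued that the conjugation would be partly lost as the new ring forms and that the other member would pay no such cost. The forecaster concluded that the (methoxycarbonyl)methyl member would have the lower barrier, and it guessed a size for the gap between the two.

The level is ωB97M-V/def2-TZVP//B3LYP-D3(BJ)/def2-SVP in the gas phase, the energies are given in electronic energy and a barrier is counted from the separated molecules, unless something else is named. As to the ordering of the pair, the blind forecast that the (methoxycarbonyl)methyl member would have the lower barrier does not hold: the barrier in electronic energy above the separated molecules at ωB97M-V/def2-TZVP//B3LYP-D3(BJ)/def2-SVP in the gas phase for the (methoxycarbonyl)methyl member, 8.8 kcal/mol, is higher than that for the phenyl member, 6.3 kcal/mol. The blind forecast of 2.0 kcal/mol for the gap by which the (methoxycarbonyl)methyl member would lie below the other, both barriers taken in electronic energy above the separated molecules at ωB97M-V/def2-TZVP//B3LYP-D3(BJ)/def2-SVP in the gas phase, came out 4.5 kcal/mol too large. Going from one member to the other, the barrier in electronic energy above the separated molecules at ωB97M-V/def2-TZVP//B3LYP-D3(BJ)/def2-SVP in the gas phase of the (methoxycarbonyl)methyl member lies 2.5 kcal/mol above that of the phenyl member.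

Now to the transition state of each member. By bond order is meant the Wiberg bond order in the IAO basis, by charge the IAO charge, at B3LYP-D3(BJ)/def2-SVP. The two bonds to ask about are C2-C3 and O9-C5, each reaching out from an atom bonded to N6. O9-C5 and C2-C3 are about equally far along at the transition state of the phenyl member. At the transition state of the (methoxycarbonyl)methyl member, O9-C5 and C2-C3 are about equally far along. The transition state is early in both members. Set side by side, the two members are about the same in the mean share of their change in bond order that the two forming bonds have made, the charge on C2, the charge on O9, the charge on C5 and the synchronicity, all at the transition state. The reacting atom left off that list is C3, the alkyne carbon that bears boron, and here the charge on C3 at the transition state of the phenyl member, -0.21 e, is more positive than that at the transition state of the (methoxycarbonyl)methyl member, -0.24 e.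

The step ends at the ring `COB(OC)C1=CON(CC(=O)OC)C1` or its phenyl partner `COB(OC)C1=CON(c2ccccc2)C1`. For that finished ring closure, the reaction energy in electronic energy between the separate, relaxed molecules of the two sides at ωB97M-V/def2-TZVP//B3LYP-D3(BJ)/def2-SVP in the gas phase for the phenyl member, -51.2 kcal/mol, and that for the (methoxycarbonyl)methyl member, -51.5 kcal/mol, are about the same. Back at the barriers, the barrier in electronic energy above the separated molecules at B3LYP-D3(BJ)/def2-SVP in the gas phase for the phenyl member, 1.6 kcal/mol, and that for the (methoxycarbonyl)methyl member, 2.1 kcal/mol, are about the same.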